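Which bonds change in the step `Br[C:7]#[N+:8][O-:2].CO/[CH:3]=[CH:6]/[N+](=O)[O-]>>CO[C@H:3]1[C:7](Br)=[N:8][O:2][C@@H:6]1[N+](=O)[O-]`, and how high is its barrier?

In the first partner, C7 carries a bromine atom and is triple-bonded to N8. N8 bears a formal positive charge and is bonded to O2, which bears a formal negative charge. In the second partner, C3 carries a methoxy group, C6 carries a nitro group, and a double bond joins C3 to C6, with the two groups trans across it. The chain C7, N8, O2 has two ends and the double bond has two carbons, so two orientations can be written for the pair. The product as drawn carries the one with C7 on C3 and O2 on C6: the carbon with the bromine meets the carbon with the methoxy group, and the oxygen of the chain meets the carbon with the nitro group.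

Setting the two sides of the reaction against each other gives the changes. C7-C3 forms and O2-C6 forms, and these are the two new bonds of the step. C3-C6 drops to a single bond. C7-N8 drops to a double bond. No atom leaves, and the formal charges on N8 and O2 are gone in the product, while the nitro group keeps its own. The neighbours can now be counted: C3 is bonded to C7, C6, the methoxy oxygen and a hydrogen; C6 to C3, O2, the nitro nitrogen and a hydrogen; C7 to C3, N8 and the bromine. The ring of the product holds five atoms, in the sequence C3, C7, N8, O2, C6, and both C3 and C6 are stereocentres as drawn.

At the saddle point the reacting atoms form a ring of five atoms.

No structure was relaxed in a solvent: each number there rests on single points at the gas-phase geometries and is set against the gas phase; energies are electronic, at B3LYP-D3(BJ)/def2-SVP, the barrier counted from the complex of the two partners; 0.5 kcal/mol or less counts as about the same. In the calculation the step has a barrier of 19.0 kcal/mol in the gas phase. For acetonitrile, the conductor-like model lowers the barrier by 1.0 kcal/mol; SMD lowers it by 2.3 kcal/mol. For toluene, the conductor-like model lowers the barrier by 0.5 kcal/mol; SMD lowers it by 1.2 kcal/mol: the first counts as about the same as in the gas phase. In the conductor-like model the barrier comes out about the same in acetonitrile and in toluene: 0.5 kcal/mol apart. By charge is meant the IAO charge. The labelled atoms are C3 with its methoxy group, C6 with its nitro group, and C7, N8 and O2 of the chain that bears the bromine; at them C7-C3 and O2-C6 form, C3-C6 drops to a single bond and C7-N8 drops to a double bond. The labelled atoms bear 0.39 e less charge, whatever its sign, at the transition state than at the reactant end of the path. In every 100 steps computed alike whose labelled atoms bear over 0.10 e less charge, signs aside, at the transition state, acetonitrile in the conductor-like model lowers the barrier in 31, raises it in 32 and leaves it about the same in 37: this step belongs to the 31 with the lower barrier; in SMD acetonitrile lowers this step's barrier.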